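Reactant end of the path, every bond still as drawn: `CC(C)C[C:4]1=[CH:3][CH2:5][O:8][S@:9](=O)[CH2:6]1`. Walking round the ring of six atoms: C4 carries the branched alkyl chain and is double-bonded to C3, C3 is joined to the methylene carbon C5, C5 to O8, O8 to S9, S9 to the methylene carbon C6, and C6 is bonded back to C4. S9 also holds a second oxygen, doubly bonded and outside the ring.

The whole step as drawn: `CC(C)C[C:4]1=[CH:3][CH2:5][O:8][S@:9](=O)[CH2:6]1>>CC(C)C[C:4]([CH:3]=[CH2:5])=[CH2:6].O=[S:9]=[O:8]`. As drawn, from left to right, this step is a retro-hetero-Diels-Alder loss of sulfur dioxide from a sultine to a diene.

Reading the two sides against each other, two bonds break: C6-S9 and C5-O8. Around them the drawing shifts: C4-C3 drops to a single bond, C6-C4 rises to a double bond, C3-C5 rises to a double bond, and O8-S9 rises to a double bond. Cut both breaking bonds and C6 and C5 each end as a methylene end of the diene `C=CC(=C)CC(C)C`, while S9 leaves with O8 and its other oxygen as `O=S=O`.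

Things to pin down from here: where the transition state sits on the way, how high it stands, and how far the two breaking bonds have come by then. For these notes, barriers are counted from the minimum at the reactant end of the path; unless something else is named they are given in electronic energy, in the gas phase, at B3LYP-D3(BJ)/def2-SVP. Bond orders are Wiberg bond orders in the IAO basis and charges are IAO charges.

Where along the path does the transition state lie? The transition state comes at 52% of the stretch of the path in which the bonds change. The reacting atoms form a ring of six atoms there, and the shape is endo.

Watch the two breaking bonds of the ring, C6-S9 and C5-O8: 51% into the stretch of the path in which the bonds change, the electronic energy at B3LYP-D3(BJ)/def2-SVP in the gas phase stands at 20.0 kcal/mol above the minimum at the reactant end of the path; C6-S9 is 2.20 Å long (bond order 0.46), C5-O8 is 1.99 Å long (0.39).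

How high is the barrier? The climb comes out as a barrier of 20.0 kcal/mol in electronic energy above the minimum at the reactant end of the path at B3LYP-D3(BJ)/def2-SVP in the gas phase. Right beside it stands a barrier of 23.8 kcal/mol in electronic energy above the minimum at the reactant end of the path at ωB97M-V/def2-TZVP//B3LYP-D3(BJ)/def2-SVP in the gas phase.

How far have the two breaking bonds come at the transition state? The two breaking bonds have made 57% of their change in bond order at the transition state, on average: by that measure (under 40% early, over 60% late) it is central; where it lies on the way, in per cent of the stretch, is another measure. The path runs in one stage.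

Back to C6-S9 and C5-O8 once more: 97% into the stretch of the path in which the bonds change, the electronic energy at B3LYP-D3(BJ)/def2-SVP in the gas phase stands at 12.2 kcal/mol above the minimum at the reactant end of the path; C6-S9 is 2.63 Å long (bond order 0.14), C5-O8 is 2.61 Å long (0.06). At 97% of that stretch the path is not yet at its end: the energy there lies 3.2 kcal/mol above the minimum at the product end of the path. The step comes out with a 9.0 kcal/mol reaction energy in electronic energy between the minima at the two ends of the path at B3LYP-D3(BJ)/def2-SVP in the gas phase.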